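Shown `N1(C(=O)c2[c:9](nc(-c3cc(ccc3)F)s2)[O-:4])CCCOC1.[CH2:5](C=C)[Br:1]>>C1OCCCN1C(c1[c:9](nc(-c2cc(ccc2)F)s1)[O:4][CH2:5]C=C)=O.[Br-:1]`, the forecaster thought that the anionic oxygen O4 would attack C5 from the back and expel bromide. The drawing shows a displacement of halide from an alkyl halide by an aryloxide.

The substrate carries a five-membered ring with one sulfur and one nitrogen, a fluorophenyl group on the carbon between them, and an amide group on a further ring carbon. O4 stands on C9, which is bonded to the ring nitrogen and to the carbon bearing the amide group. The allyl bromide holds Br1 on C5, next to its vinyl group. As drawn, O4-C5 forms and C5-Br1 breaks.

The forecaster reasoned that the negative charge on O4 would spread into the ring and the neighbouring amide carbonyl. It reasoned that this oxygen would be much less basic than a simple alkoxide. The forecaster judged that it would also be somewhat less reactive than a plain phenoxide, which should raise the intrinsic barrier. The forecaster thought C5 a good electrophile because the vinyl pi system should overlap with the breaking and forming bonds, and it thought bromide a good leaving group. The forecaster expected a real barrier from the balance of these two sides. At the saddle point, C5-Br1 should be stretched from its length in the reactant, and O4-C5 should remain long. The forecaster pictured a weakly nucleophilic oxygen that would have to approach closely before bromide departs.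

OrbMol v2 (a neural network potential) yielded the energies and coordinates. Throughout, counting starts at the two partners' complex, with gas-phase electronic energy, unless said otherwise.

The height of the step is the first question. The calculation arrives at a barrier of 15.3 kcal/mol. The blind forecast of 13.0 kcal/mol for the barrier proved 2.3 kcal/mol too low. The path was traced from a single starting conformer.

Next comes the state of the bonds in the saddle structure. Wiberg bond orders and charges stem from GFN2-xTB. This geometry carries an O4-C5 bond order of 0.28 at the transition state and a C5-Br1 bond order of 0.48. Beside them stands a C9-O4 bond order of 1.37. The arrangement around the attacked carbon has O4-C5-Br1 at 166° in the transition state.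

The lengths remain, beginning with the bond to bromine, where the optimised structures have a C5-Br1 distance of 1.98 Å at the start of the path and C5-Br1 at 2.49 Å at the transition state. The guess of 2.33 Å for C5-Br1 lay 0.16 Å too short.

The other question is the bond to oxygen. For this one the computed geometries show O4-C5 measuring 1.45 Å at the path's product end and O4-C5 at 2.04 Å in the transition state. The forecast of 2.03 Å for O4-C5 turned out 0.01 Å too short. The potential imitates ωB97M-V with def2-TZVPD.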